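`N/[N:3]=[C:5](\O)[NH:4][CH:9]=O`

C9-N3 has to be made and N4-C9 has to be broken in the reaction `N/[N:3]=[C:5](\O)[NH:4][CH:9]=O>>[H]/[N:4]=[C:5](\O)[N:3](N)[CH:9]=O`. The steps of one class all share one pattern of changing bonds between the same elements; in this step a carbon-nitrogen bond forms, a carbon-nitrogen bond breaks, a carbon-nitrogen single bond becomes a double bond and a carbon-nitrogen double bond becomes a single bond; the members are steps that start from one molecule, taken from two public data sets and computed anew. Of a structure only the changing bonds, and which of them have an atom in common, decide on membership; 9 non-hydrogen atoms is the largest member's size. The reactant is an open chain. The carbon C5 carries a hydroxyl group and stands between two nitrogens: a double bond joins it to N3, a single bond to N4. N3 bears an amino group through a nitrogen-nitrogen single bond and carries no hydrogen. N4 bears one hydrogen and the formyl group, whose carbon is C9; C9 carries one hydrogen and a double-bonded oxygen. N3 and N4 are both attached to C5, so the formyl group passes from one nitrogen to the other across a single atom. At the saddle point the reacting atoms N3, C5, N4 and C9 form a ring of four atoms. The two bonds at C5 exchange their orders: N4-C5 rises to a double bond and C5-N3 drops to a single bond. In the product N3 bears the formyl group beside its amino group and C5, and N4 is left with C5 and one hydrogen. Barriers from the minimum at the reactant end of the path, in electronic energy, in the gas phase, on geometries optimised at B3LYP-D3(BJ)/def2-SVP. This step's barrier reads 49.5 kcal/mol at B3LYP/def2-SVP and 49.6 kcal/mol at B3LYP-D3(BJ)/def2-SVP, a move by +0.1 kcal/mol. Eight of ten of the 83 steps of its class computed alike show a move between -0.8 kcal/mol and +0.7 kcal/mol, with a median of 0.0 kcal/mol: this step lies inside that span. A small median move, 0.0 kcal/mol: the allowance is what to mind; take the barrier at B3LYP/def2-SVP of a next step computed alike and add the median of its class; the barrier at B3LYP-D3(BJ)/def2-SVP should lie within 0.8 kcal/mol of that: of the steps counted, eight of ten or more bear that out. For this step the sum of 49.5 kcal/mol and the median is 49.5 kcal/mol; the barrier at B3LYP-D3(BJ)/def2-SVP is 49.6 kcal/mol, 0.1 kcal/mol away, within the allowance; without the median the distance is 0.1 kcal/mol. This step is itself among the 83 steps counted.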